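Question: for the fragmentation `C#[C:4][CH2:1][N:8](N)C(C)=O>>[H]/[C-:1]=[N+:8](\N)C(C)=O.C#[CH:4]`, how high is the barrier, how long are the changing bonds at the saddle point, and where along the path does the transition state lie?

Seeing the structures, the forecaster thought of the step as an alpha-fragmentation. The drawn structures show what has to happen. In `C#[C:4][CH2:1][N:8](N)C(C)=O` the carbon C1 carries H1, the alkyne carbon C4 and the nitrogen N8. C1-H1 breaks, C1-C4 breaks and C4-H1 forms. The products are `C#[CH:4]` and `[H]/[C-:1]=[N+:8](\N)C(C)=O`, in which C1 keeps one hydrogen and its link to N8, drawn with a formal negative charge on C1 and a formal positive charge on N8. The reacting atoms C1, H1 and C4 form a ring of three atoms at the transition state.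

The forecaster reasoned that the reverse step would be the insertion of a nitrogen-substituted divalent carbon into the acetylenic bond to hydrogen. It reasoned that such an insertion should cost next to nothing, so that the barrier of the fragmentation should be set by the reaction energy. The forecaster argued that the lone pair on N8 would stabilise the divalent C1. It thought that the acyl group on N8 would compete for that lone pair, so that the stabilisation should be partial only. The forecaster judged that the strong new bond at C4 would repay part of the cost, and it expected the barrier to lie somewhat above an energy-demanding reaction energy. From that energy demand the forecaster inferred that the transition state should look like the products. C1-C4 was expected to be largely broken and strongly stretched. H1 was expected to sit close to C4 already, with the new bond stretched only somewhat beyond its final length.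

Now the calculation, geometry first. The bond to the alkyne starts with C1-C4 measuring 1.47 Å at the reactant end of the path, and the optimised saddle point has C1-C4 measuring 2.26 Å at the transition state. The forecast of 2.15 Å for C1-C4 came out 0.11 Å too short, which counts as a hit. The migrating hydrogen is found with C4-H1 measuring 1.40 Å, while its old bond shows C1-H1 measuring 1.27 Å. On the new bond to hydrogen: the forecast of 1.32 Å for C4-H1 came out 0.08 Å too short, which counts as a hit. The motion across the saddle point has a single imaginary frequency of 1358i cm-1; within it, C4-H1 makes up 69% of the stretching of the three forming and breaking bonds in the imaginary mode, and C1-H1 makes up 31% of the stretching of the three forming and breaking bonds in the imaginary mode.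

For the energy a convention is needed: what follows is electronic energy at ωB97M-V/def2-TZVP on geometries from B3LYP-D3(BJ)/def2-SVP in the gas phase wherever nothing else is named, with each barrier counted from the minimum at the reactant end of the path. The computed climb is a barrier in electronic energy above the minimum at the reactant end of the path at ωB97M-V/def2-TZVP//B3LYP-D3(BJ)/def2-SVP in the gas phase that comes to 91.4 kcal/mol. The blind forecast of 68.0 kcal/mol for the barrier in electronic energy above the minimum at the reactant end of the path at ωB97M-V/def2-TZVP//B3LYP-D3(BJ)/def2-SVP in the gas phase came out 23.4 kcal/mol too low.

What remains is the place of the saddle point along the path, which is read from bond orders; the bond orders are of Wiberg's kind, in the IAO basis and the charges are IAO charges, at B3LYP-D3(BJ)/def2-SVP. In these terms, C1-C4 stands at 61% of its change in bond order at the transition state, and C4-H1 stands at 42% of its change in bond order. For the old bond to hydrogen, C1-H1 stands at 40% of its change in bond order. On average the three forming and breaking bonds stand at 47% of their change in bond order. As to the position, the blind forecast that the transition state would be late does not hold: this is a central transition state.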